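Question: for the ring closure `C/[C:4]([N:3]=[O:9])=[N:6]\O>>C[c:4]1[n:3][o:9][n:6]1O`, how does the computed barrier depend on the level at which the energy is evaluated?

Start with the reactant as drawn, `C/[C:4]([N:3]=[O:9])=[N:6]\O`. The carbon C4 carries three groups: a methyl group, a nitroso group made of N3 and O9, and an oxime nitrogen N6 that bears a hydroxyl group. C4 is drawn with a single bond to N3 and a double bond to N6, and N3 is drawn with a double bond to O9. O9 is the terminal atom of the nitroso group, and N6 is the other end of the chain O9, N3, C4, N6. In the product `C[c:4]1[n:3][o:9][n:6]1O` these two ends are joined, so N6-O9 forms and the four atoms close a ring, with the methyl group still on C4 and the hydroxyl group still on N6. At the saddle point the reacting atoms form a ring of four atoms.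

The saddle point and the minima on both sides of it were optimised at B3LYP-D3(BJ)/def2-SVP in the gas phase. The other levels are single points on those same optimised structures. Two things are open. What does leaving the level of the geometries do to the barrier? And how high does the barrier stand at each level?

A convention is needed before any energy: what follows is electronic energy at B3LYP-D3(BJ)/def2-SVP in the gas phase wherever nothing else is named, with each barrier counted from the minimum at the reactant end of the path.

The shifts come ahead of the absolute values, one level after the other. For the single points with the Minnesota-type method, in electronic energy in the gas phase, the change from B3LYP-D3(BJ)/def2-SVP to M06-2X/def2-TZVP//B3LYP-D3(BJ)/def2-SVP raises the barrier, counted from the minimum at the reactant end of the path, by 6.5 kcal/mol. For the range-separated method, in electronic energy in the gas phase, the change from B3LYP-D3(BJ)/def2-SVP to ωB97M-V/def2-TZVP//B3LYP-D3(BJ)/def2-SVP raises the barrier, counted from the minimum at the reactant end of the path, by 3.1 kcal/mol.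

Now the heights themselves, in the same order of levels: on the geometries optimised at B3LYP-D3(BJ)/def2-SVP, the saddle point's and those of the minima on both sides, the barrier in electronic energy above the minimum at the reactant end of the path in the gas phase comes to 36.5 kcal/mol at B3LYP-D3(BJ)/def2-SVP, 42.9 kcal/mol at M06-2X/def2-TZVP and 39.6 kcal/mol at ωB97M-V/def2-TZVP.

What remains is the energy of the closed ring against the open chain. At the level of the geometries the calculation finds a reaction energy of 26.4 kcal/mol in electronic energy between the minima at the two ends of the path at B3LYP-D3(BJ)/def2-SVP in the gas phase. The next level in the order yields a reaction energy of 23.8 kcal/mol in electronic energy between the minima at the two ends of the path at M06-2X/def2-TZVP//B3LYP-D3(BJ)/def2-SVP in the gas phase. The remaining level comes to a reaction energy of 22.2 kcal/mol in electronic energy between the minima at the two ends of the path at ωB97M-V/def2-TZVP//B3LYP-D3(BJ)/def2-SVP in the gas phase.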